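`O=C1CC[N+:9](=[CH2:2])[N-:1]1.CN(C)C(=O)[CH:5]=[CH2:8]>>CN(C)C(=O)[C@@H:5]1[CH2:2][N:9]2CCC(=O)[N:1]2[CH2:8]1`

`O=C1CC[N+:9](=[CH2:2])[N-:1]1.CC(C)O[CH:5]=[CH2:8]>>CC(C)O[C@H:5]1[CH2:2][N:9]2CCC(=O)[N:1]2[CH2:8]1`

Read from left to right, both reactions drawn here are of one class: each is a 1,3-dipolar cycloaddition of an azomethine imine to an alkene.

The single change between the two structures lies on C5 of the alkene: the dimethylcarbamoyl member carries a dimethylcarbamoyl group there, and the isopropoxy member an isopropoxy group. In the dimethylcarbamoyl member, C5 is bonded to a carbonyl carbon whose nitrogen bears two methyl groups; in the isopropoxy member, C5 is bonded to an oxygen that bears the isopropyl group. C5 is one of the atoms that gain a bond, and the changed group stands directly on it. The other alkene carbon, C8, is an unsubstituted methylene end. The dipole is common to both members: a five-membered ring holds N1, N9, two methylene carbons and a carbonyl carbon. N1 is bonded to that carbonyl carbon and is formally negative; N9 is formally positive and doubly bonded to the exocyclic methylene carbon C2. The dipole's three atoms are C2, N9 and N1, with N9 in the middle. In both reactions two bonds form, C2-C5 and N1-C8, and no bond breaks outright; C2-N9 drops to a single bond, and C5-C8 drops to a single bond. Each product is neutral: a new five-membered ring of C2, C5, C8, N1 and N9 is fused to the original ring at the nitrogen-nitrogen bond.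

Two barriers that lie 1.0 kcal/mol or less apart count as too close to call; the numbers compared are electronic energies at B3LYP-D3(BJ)/def2-SVP; a barrier means, for both members, the height above the separated molecules; each structure is the one optimised in the gas phase, with the solvent model added by a single-point calculation. Each member's transition state is the exo one; the endo paths are not compared here.

In the gas phase one finds a barrier of 3.5 kcal/mol for the dimethylcarbamoyl member and of 11.0 kcal/mol for the isopropoxy member; the gap is 7.5 kcal/mol, and the lower barrier is the dimethylcarbamoyl member's.

The dimethylcarbamoyl member's barrier stands at 8.8 kcal/mol and the isopropoxy member's at 16.5 kcal/mol in a conductor-like polarizable continuum model of acetonitrile: the dimethylcarbamoyl member has the lower barrier, by 7.7 kcal/mol.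

From the gas phase to the conductor-like model of acetonitrile the dimethylcarbamoyl member's barrier moves by +5.3 kcal/mol and the isopropoxy member's by +5.5 kcal/mol; the gap, the isopropoxy member's barrier less the dimethylcarbamoyl member's, goes from +7.5 kcal/mol to +7.7 kcal/mol: a move of 0.2 kcal/mol.

For the 105 pairs counted in this class, which 134 reactions make up, by size, the median move is 4.1 kcal/mol for a barrier and 0.8 kcal/mol for a gap, and eight gaps of ten move by 1.4 kcal/mol or less; where the gap is called in the gas phase, in 79 pairs, the order holds in the conductor-like model of acetonitrile in 64, turns in none and is too close to call in 15; this pair is one of those counted.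

If a further pair of this class is in question, the gap in the conductor-like model of acetonitrile is usually found within 1.4 kcal/mol of the gap in the gas phase; a single barrier is another matter: its median move, 4.1 kcal/mol, is at least twice the gap's, 0.8 kcal/mol; how true the continuum model is lies outside these numbers.

With 0.2 kcal/mol, the move of this pair's gap lies within the allowance of 1.4 kcal/mol; and the order stands: the lower barrier is the dimethylcarbamoyl member's in the gas phase and in the conductor-like model of acetonitrile.

How often such an estimate holds was counted on some computed cases of the class; for further cases it may hold less often.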